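The reaction as drawn is `O=C(C(F)(F)F)[C:5]#[N+:3][S-:9].C[C:8](C)=[N:4]C1CC1>>C[C:8]1(C)[C:5](C(=O)C(F)(F)F)=[N:3][S:9][N:4]1C1CC1`. C5 carries a carbonyl group, which in turn bears a trifluoromethyl group, and C5 is bonded to N3, which carries S9. In the other partner, C8 carries two methyl groups and N4 carries a cyclopropyl ring. Two bonds form, C5-C8 and S9-N4, while C5-N3 drops from a triple to a double bond and C8-N4 drops to a single bond. The product as drawn holds a five-membered ring.

As drawn, from left to right, this step is a 1,3-dipolar cycloaddition of a nitrile sulfide to an imine. This way round is one of two ways in which these two partners could add; calculation alone does not settle which way such partners take in an experiment.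

How high is the barrier of this step? The question has several correct answers for one and the same saddle point. Which kind of energy does a quoted number carry, and from which zero does the count start?

As the common footing of what comes next, unless the sentence names something else, read every energy as electronic energy at ωB97M-V/def2-TZVP on geometries from B3LYP-D3(BJ)/def2-SVP in the gas phase and every barrier as measured from the separated molecules. On that footing the step has a barrier that comes to 14.4 kcal/mol in electronic energy above the separated molecules at ωB97M-V/def2-TZVP//B3LYP-D3(BJ)/def2-SVP in the gas phase. The series of energy kinds starts there. Its next member brings a barrier that comes to 15.2 kcal/mol in electronic energy with zero-point energy above the separated molecules at ωB97M-V/def2-TZVP//B3LYP-D3(BJ)/def2-SVP in the gas phase. One place on, the saddle point shows a barrier that comes to 14.7 kcal/mol in enthalpy above the separated molecules at ωB97M-V/def2-TZVP//B3LYP-D3(BJ)/def2-SVP in the gas phase. The move to free energy gives a barrier that comes to 29.4 kcal/mol in free energy (harmonic, 1 atm) above the separated molecules at ωB97M-V/def2-TZVP//B3LYP-D3(BJ)/def2-SVP in the gas phase. The low modes are a separate choice within that kind, and the alternative treatment gives a barrier that comes to 29.9 kcal/mol in free energy (low modes after Grimme, 1 atm) above the separated molecules at ωB97M-V/def2-TZVP//B3LYP-D3(BJ)/def2-SVP in the gas phase.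

One choice remains among the free energies. The standard state of a free energy for dissolved species is a fixed molar concentration of each species, whereas a gas-phase reference fixes a pressure. On that reference the harmonic treatment gives a barrier that comes to 27.5 kcal/mol in free energy (harmonic, 1 M) above the separated molecules at ωB97M-V/def2-TZVP//B3LYP-D3(BJ)/def2-SVP in the gas phase. The treatment of the low modes then gives a barrier that comes to 28.0 kcal/mol in free energy (low modes after Grimme, 1 M) above the separated molecules at ωB97M-V/def2-TZVP//B3LYP-D3(BJ)/def2-SVP in the gas phase.

From where is the barrier counted? A second starting point gives a barrier that comes to 22.1 kcal/mol in electronic energy above the complex of the two partners at ωB97M-V/def2-TZVP//B3LYP-D3(BJ)/def2-SVP in the gas phase. Its counterpart with the low modes treated as before is a barrier that comes to 23.4 kcal/mol in free energy (low modes after Grimme, 1 atm) above the complex of the two partners at ωB97M-V/def2-TZVP//B3LYP-D3(BJ)/def2-SVP in the gas phase.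

How far apart do the two zeros lie with the method used for the geometries? Counted from the complex of the two partners the barrier in electronic energy at B3LYP-D3(BJ)/def2-SVP in the gas phase is 11.7 kcal/mol higher than counted from the separated molecules. Keep basis-set superposition in mind: with a double-zeta basis, partners that sit close use each other's basis functions, so the complex and the saddle point both come out a few kcal/mol too low relative to the separated molecules.

Where does the step lead?

The step has a -36.4 kcal/mol reaction energy in electronic energy between the minima at the two ends of the path at ωB97M-V/def2-TZVP//B3LYP-D3(BJ)/def2-SVP in the gas phase. The step shows a -20.8 kcal/mol reaction energy in electronic energy between the minima at the two ends of the path at B3LYP-D3(BJ)/def2-SVP in the gas phase.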